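`C/[C:7](=[CH:8]/[CH:2]=[N:5]/C(F)(F)F)[O:4][SiH:9](C)C`

Start with what stands on the atoms that matter. O4 is bonded to C7 and to Si9, and Si9 carries one hydrogen and two methyl groups. C7 also holds a methyl group and a double bond to C8. Along the chain from C7 comes C8, then C2, each with one hydrogen, and C2 is double-bonded to N5. N5 bears a trifluoromethyl group. Written out, the reaction is `C/[C:7](=[CH:8]/[CH:2]=[N:5]/C(F)(F)F)[O:4][SiH:9](C)C>>C[C:7](/[CH:8]=[CH:2]\[N:5](C(F)(F)F)[SiH:9](C)C)=[O:4]`.

Both sides hold the same atoms: nothing leaves and nothing comes in. O4, C7, C8, C2 and N5 make one open chain of five atoms, and the silyl group sits on the oxygen end on the left of the arrow and on the nitrogen end on the right. On the left the double bonds of the chain stand at C7-C8 and C2-N5. On the right they stand at C2-C8 and C7-O4. The product therefore has a ketone at C7, with its methyl group still attached, and a carbon-carbon double bond that joins this ketone to a nitrogen holding both the silyl group and the trifluoromethyl group. What I want from the calculation is plain enough: how high is the barrier for carrying Si9 across from O4 to N5?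

No structure was relaxed in a solvent: each number there rests on single points at the gas-phase geometries and is set against the gas phase; energies are electronic, at B3LYP-D3(BJ)/def2-SVP, the barrier counted from the minimum at the reactant end of the path; 0.5 kcal/mol or less counts as about the same. In the calculation, carrying Si9 from O4 to N5 has a barrier of 8.5 kcal/mol in the gas phase. In the conductor-like model acetonitrile lowers the barrier by 0.4 kcal/mol and toluene lowers it by 0.2 kcal/mol: both count as about the same as in the gas phase. In SMD acetonitrile lowers the barrier by 0.6 kcal/mol and toluene lowers it by 0.3 kcal/mol: the second counts as about the same as in the gas phase. Si9 keeps its hydrogen and both methyl groups on the two sides of the arrow. The conductor-like model and SMD lie within 0.5 kcal/mol of each other in the barrier, for each solvent. The trifluoromethyl group stays on N5 on the two sides of the arrow. The charges are IAO charges. The labelled atoms, as drawn, are the chain atoms O4, C7, C8, C2 and N5 and the silicon Si9; at them the N5-Si9 bond forms, the O4-Si9 bond breaks, C2-C8 rises to a double bond, C7-O4 rises to a double bond, N5-C2 drops to a single bond and C8-C7 drops to a single bond. Signs aside, the labelled atoms bear about as much charge at the transition state as at the reactant end of the path. Of every 100 steps computed alike whose labelled atoms bear about as much charge, signs aside, at the transition state, acetonitrile in the conductor-like model lowers the barrier in 48, leaves it about the same in 35 and raises it in 17: this step is one of the 35 with about the same barrier; in SMD acetonitrile lowers this step's barrier.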